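Four bonds have to be made or broken in `O=[c:6]1[o:4][n:8][c:5](-[c:3]2cccc(-c3ccco3)c2)[o:9]1>>O=[C:6]=[O:4].c1coc(-c2ccc[c:3]([N:8]=[C:5]=[O:9])c2)c1`. C3-N8 forms, and C3-C5, N8-O4 and C6-O9 break. The reactant is a five-membered ring of C5, O9, C6, O4 and N8, with a carbonyl oxygen outside the ring on C6 and an aryl group on C5. That aryl group is a six-membered carbon ring attached through C3, and it bears a furan ring, joined through the carbon next to the furan oxygen, at the position meta to C3. Inside the five-membered ring, C6 is bonded to O9 and O4, O4 is bonded to N8, and a carbon-nitrogen double bond closes the ring at C5. Cutting N8-O4 and C6-O9 splits the ring into two fragments. One fragment holds C6, O4 and the carbonyl oxygen, and O4-C6 rises to a double bond, so this fragment is carbon dioxide. The other fragment holds C5, N8 and O9 and still carries the aryl group on C5. C3 stands one atom away from N8, with C5 between them, so the aryl group shifts across that one atom: C3-C5 breaks and C3-N8 forms in the same step. C5-O9 rises to a double bond, and the chain from C3 through N8 and C5 to O9 is complete. The products are carbon dioxide, `O=C=O`, and the aryl isocyanate, `O=C=Nc1cccc(-c2ccco2)c1`. The carbon-nitrogen double bond appears on both sides of the arrow, the furan ring stays as drawn, and no bond to hydrogen changes. Every one of these changes belongs to the same step, which has one saddle point with a minimum on each side.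

Energies are electronic, at B3LYP-D3(BJ)/def2-SVP; the barrier is counted from the minimum at the reactant end of the path; each number in a solvent rests on single points at the gas-phase geometries and is set against the gas phase; 0.5 kcal/mol or less counts as about the same. The calculation gives this step a barrier of 42.3 kcal/mol in the gas phase. In acetonitrile the conductor-like model lowers the barrier by 0.9 kcal/mol and SMD lowers it by 1.0 kcal/mol. In toluene the conductor-like model lowers the barrier by 0.4 kcal/mol and SMD lowers it by 0.4 kcal/mol: both count as about the same as in the gas phase. In the conductor-like model the barrier comes out about the same in acetonitrile and in toluene: 0.5 kcal/mol apart. The charges are IAO charges. The labelled atoms as drawn are C3 of the aryl group and the ring atoms C5, C6, N8, O4 and O9, and the bonds that change at them are C3-N8, which forms, C3-C5, N8-O4 and C6-O9, which break, and C5-O9 and O4-C6, which rise to double bonds. The labelled atoms bear 0.36 e more charge, whatever its sign, at the transition state than at the reactant end of the path. Take 100 steps computed alike whose labelled atoms bear over 0.10 e more charge, signs aside, at the transition state: acetonitrile in the conductor-like model lowers the barrier in 62 of them, leaves it about the same in 21 and raises it in 17; this step is among the 62 with the lower barrier; in SMD acetonitrile lowers this step's barrier.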